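Given `COC(=O)[C:7]1=[C:6](c2ccco2)[C@@H:2]2O[C@H:9]1[CH:8]=[CH:4]2>>COC(=O)[c:7]1[c:6](-c2ccco2)[cH:2]o[cH:9]1.[CH:4]#[CH:8]`, what has to happen at C2-C4 and C9-C8, and what is each molecule in this step?

The step drawn here, read from left to right, is a retro-Diels-Alder loss of an alkyne from a 7-oxanorbornadiene to a furan.

Start with the bonds: C2-C4 breaks and C9-C8 breaks, and no new bond joins two atoms that are apart in the reactant. That reactant, `COC(=O)[C:7]1=[C:6](c2ccco2)[C@H:2]2[CH:4]=[CH:8][C@@H:9]1O2`, is a bicycle with C2 and C9 as its bridgeheads. Three bridges run between these two carbons: the ring oxygen on its own, the pair C6 and C7 joined by a double bond, and the pair C4 and C8 joined by a double bond. The six carbons make up a six-membered ring, and the oxygen bridge divides the bicycle into two five-membered rings that each contain it. Each of C2, C9, C4 and C8 carries one hydrogen. C6 carries a furyl group, joined through the carbon next to that group's own oxygen, and C7 carries a methyl ester group.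

On the product side stand two molecules. One, `COC(=O)[c:7]1[cH:9]o[cH:2][c:6]1-c1ccco1`, has a furan ring made of the oxygen, C2, C6, C7 and C9, with the oxygen bonded to C2 and C9, and the furyl and ester groups are its substituents on neighbouring carbons. The other, `[CH:4]#[CH:8]`, is ethyne, in which C8-C4 is a triple bond. Drawn with alternating bonds, the new furan ring shows how the remaining carbons change: C2-C6 rises to a double bond, C7-C9 rises to a double bond, and C6-C7 drops to a single bond.

The energies are electronic, in the gas phase; both levels are run on one set of geometries, from B3LYP-D3(BJ)/def2-SVP; by reaction energy is meant the difference between the separate, relaxed molecules of the two sides.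

For this step the calculation gives a reaction energy of 16.4 kcal/mol at M06-2X/def2-TZVP and of 20.4 kcal/mol at ωB97M-V/def2-TZVP; that is a shift of +4.0 kcal/mol.

Over 242 counted steps of this class, shifts run from +3.7 kcal/mol to +5.5 kcal/mol in eight cases of ten, with a median of +4.5 kcal/mol; this step is among those counted and lies inside that span.

Given a further step of the class, the estimate of the reaction energy at ωB97M-V/def2-TZVP is the value at M06-2X/def2-TZVP plus 4.5 kcal/mol; 1.0 kcal/mol is the margin, as far as that span reaches from the median; it is the shift's spread that the margin measures: how near either level comes to the true value is another matter.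

For this step the rule yields 16.4 kcal/mol plus 4.5 kcal/mol, that is 20.9 kcal/mol; the calculation at ωB97M-V/def2-TZVP has 20.4 kcal/mol; the difference, 0.5 kcal/mol, is inside the margin.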